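In `[O:6]=[N:2][NH2:9]` the nitrogen N2 carries a double bond to the oxygen O6 and a single bond to the amino nitrogen N9. In `O=C[NH2:3]` the nitrogen N3 stands next to a formyl group and bears the hydrogen H3. The product `O=C[NH:3][N:2]([OH:6])[NH2:9]` keeps the formyl group on N3 and the amino group on N2, so the changes can be read directly from the drawings. N2-N3 forms, and O6-H3 forms as well. N3-H3 breaks. N2-O6 drops to a single bond. The amide thus adds its nitrogen and its hydrogen across the nitrogen-oxygen double bond of the other molecule. At the saddle point four of the five named atoms, N2, N3, H3 and O6, make up a ring, while N9 stays outside it.

The saddle point and the minima on both sides were optimised at B3LYP-D3(BJ)/def2-SVP; the other levels discussed below are single points on those geometries. How high is the barrier of this addition at the geometry's own level? What do the other levels give for it? A convention comes before the numbers: unless something else is named, an energy here is an electronic energy at B3LYP-D3(BJ)/def2-SVP in the gas phase, and a barrier is counted from the separated molecules. For the addition the calculation finds a barrier of 48.1 kcal/mol in electronic energy above the separated molecules at B3LYP-D3(BJ)/def2-SVP in the gas phase.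

The nearest level by name leaves out the dispersion term, and there the result is a barrier of 51.4 kcal/mol in electronic energy above the separated molecules at B3LYP/def2-SVP//B3LYP-D3(BJ)/def2-SVP in the gas phase. As for that term itself, at B3LYP-D3(BJ)/def2-SVP, in electronic energy, the D3(BJ) dispersion term lowers the barrier, counted from the separated molecules, by 3.3 kcal/mol.

The remaining level differs in both parts of its name, and the single points yield a barrier of 55.7 kcal/mol in electronic energy above the separated molecules at M06-2X/def2-TZVP//B3LYP-D3(BJ)/def2-SVP in the gas phase. Against the geometry's own level, in electronic energy in the gas phase, the change from B3LYP-D3(BJ)/def2-SVP to M06-2X/def2-TZVP//B3LYP-D3(BJ)/def2-SVP raises the barrier, counted from the separated molecules, by 7.6 kcal/mol.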